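What happens to the barrier of this step when the calculation changes, and what should I allow for on the next step of its kind?

Begin with the groups at the reacting atoms in `CC(N)(C#N)[CH2:5][CH2:9][OH:6]>>[H]/[O+:6]=[C-:9]\[H].CC(N)(C#N)[CH3:5]`. C9 is a methylene carbon: it bears the hydroxyl oxygen O6, the hydrogen H9 and a second hydrogen, and its remaining bond runs to C5. C5 is a methylene carbon as well. Its other neighbour is a carbon with no hydrogen on it, and that carbon carries a methyl group, an amino group and a cyano group. The reactant is therefore a primary alcohol, with the amino and cyano groups on the carbon next to C5.

Steps of two public data sets, computed anew, with the same pattern of forming, breaking and order-changing bonds between the same elements make up its class.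

Now read the changes for this step, one bond at a time. The C9-C5 bond breaks, and the chain comes apart into two molecules. The C9-H9 bond breaks as well, and the new C5-H9 bond forms, so H9 passes from C9 to C5 in the same step. The C9-O6 bond rises to a double bond. The step therefore gives two products. In `CC([CH3:5])(N)C#N`, C5 has become a methyl group, so the carbon with the amino and cyano groups now holds two methyl groups. In the one-carbon product `[H]/[C-:9]=[O+:6]\[H]`, C9 bears one hydrogen and a double bond to O6, O6 keeps its own hydrogen, and the drawing puts a negative formal charge on C9 and a positive one on O6. At the saddle point, C5, C9 and H9 make up a ring of three atoms, and the C9-O6 bond lies outside that ring.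

Gas phase, electronic energies, barriers from the minimum at the reactant end of the path; the geometries come from B3LYP-D3(BJ)/def2-SVP. This step's barrier is 93.8 kcal/mol at M06-2X/def2-TZVP and 92.7 kcal/mol at ωB97M-V/def2-TZVP: it moves by -1.1 kcal/mol. The 223 steps of its class computed alike show -0.8 kcal/mol in the median for that change, eight of ten between -2.2 kcal/mol and -0.2 kcal/mol: this step lies inside that span. What to allow for on a next step of this class computed alike: 1.4 kcal/mol around the barrier at M06-2X/def2-TZVP with the class's median added, as in eight of ten or more of these steps. On this step itself 93.8 kcal/mol with the median added gives 93.0 kcal/mol, 0.3 kcal/mol from the 92.7 kcal/mol at ωB97M-V/def2-TZVP: within that allowance; without the median added the miss is 1.1 kcal/mol; this step is one of the 223 steps counted.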